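Take the two molecules as drawn. The first reactant, `CC[C:2]#[N+:9][CH2-:7]`, has a carbon end on either side of N9. C2 carries an ethyl group, while C7 is a bare methylene end with a formal negative charge, next to the positively charged N9. The alkene, `COC[CH:4]=[CH2:3]`, also has two different carbons. C3 is a terminal methylene, and C4 carries the methoxymethyl group, with the ether oxygen one carbon away from the double bond.

Which ends can meet? Each end of the first reactant must find one alkene carbon, and the alkene can be turned two ways. On the substituted carbon at substituted carbon path, C2 meets C4 and C7 meets C3: `CC[C:2]#[N+:9][CH2-:7].COC[CH:4]=[CH2:3]>>CC[C:2]1=[N:9][CH2:7][CH2:3][C@H:4]1COC`. On the substituted carbon at unsubstituted carbon path, C2 meets C3 and C7 meets C4: `CC[C:2]#[N+:9][CH2-:7].COC[CH:4]=[CH2:3]>>CC[C:2]1=[N:9][CH2:7][C@@H:4](COC)[CH2:3]1`. Two bonds form on each path. The products are `CC[C:2]1=[N:9][CH2:7][CH2:3][C@H:4]1COC` and `CC[C:2]1=[N:9][CH2:7][C@@H:4](COC)[CH2:3]1`, and each is a five-membered ring holding the nitrogen. In one product C4 is bonded to C2, and in the other C3 stands between them.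

Which pairing should have the lower barrier? The forecaster reasoned that C2 would be the electrophilic end and C7 the nucleophilic end, which is probably mistaken, since in a simple nitrile ylide like this one the nucleophilic end is usually the nitrile carbon, C2. The forecaster thought that the distant ether oxygen would make C3 slightly the more nucleophilic alkene carbon. It reasoned that C3 should then pair with C2, and that C7 should attack C4. The forecaster judged that this pairing would also spread the substituents over the two new bonds. The forecaster expected that the substituted carbon at unsubstituted carbon path would have the lower barrier, and that the gap would be small with so weakly biased an alkene.

Unless something else is named, an energy here is an electronic energy at ωB97M-V/def2-TZVP on geometries from B3LYP-D3(BJ)/def2-SVP in the gas phase, and a barrier is counted from the separated molecules. As for the order of the two paths, the blind forecast that the substituted carbon at unsubstituted carbon path would have the lower barrier does not hold: the barrier in electronic energy above the separated molecules at ωB97M-V/def2-TZVP//B3LYP-D3(BJ)/def2-SVP in the gas phase on the substituted carbon at substituted carbon path, 4.9 kcal/mol, is lower than that on the substituted carbon at unsubstituted carbon path, 6.0 kcal/mol. The blind forecast of 2.0 kcal/mol for the gap by which the substituted carbon at unsubstituted carbon path would lie below the other, both barriers taken in electronic energy above the separated molecules at ωB97M-V/def2-TZVP//B3LYP-D3(BJ)/def2-SVP in the gas phase, came out 3.1 kcal/mol too large.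

What do the two saddle points look like? The bond orders are of Wiberg's kind, in the IAO basis and the charges are IAO charges, at B3LYP-D3(BJ)/def2-SVP. In the optimised structure of one, C7-C3 at the transition state of the substituted carbon at substituted carbon path, 2.51 Å, is longer than C2-C4, 2.45 Å. Across that pair of bonds, C7-C3 and C2-C4 are about equally far along at the transition state of the substituted carbon at substituted carbon path. The other saddle point joins the atoms the other way round, and there C7-C4 at the transition state of the substituted carbon at unsubstituted carbon path, 2.55 Å, is longer than C2-C3, 2.40 Å. For this pair, C2-C3 and C7-C4 are about equally far along at the transition state of the substituted carbon at unsubstituted carbon path. Placed on the way from the reactants to the products, the transition state is early in both paths.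

How do the two paths compare as a whole? Put as a single gap, the barrier in electronic energy above the separated molecules at ωB97M-V/def2-TZVP//B3LYP-D3(BJ)/def2-SVP in the gas phase of the substituted carbon at unsubstituted carbon path lies 1.1 kcal/mol above that of the substituted carbon at substituted carbon path. In the calculation, the substituted carbon at substituted carbon path is favoured over the substituted carbon at unsubstituted carbon path, of the paths computed.

Where do the two saddle points differ in charge? On the two ends of the first reactant, the two paths are about the same in the charge on C2 and the charge on C7, all at the transition state. The alkene carbons come next. One saddle point has -0.17 e on C4 at the transition state of the substituted carbon at substituted carbon path beside -0.32 e on C3. The other has -0.20 e on C4 at the transition state of the substituted carbon at unsubstituted carbon path beside -0.29 e on C3.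

Beyond the saddle points stand the two products, and the reaction energy in electronic energy between the separate, relaxed molecules of the two sides at ωB97M-V/def2-TZVP//B3LYP-D3(BJ)/def2-SVP in the gas phase on the substituted carbon at substituted carbon path, -79.1 kcal/mol, and that on the substituted carbon at unsubstituted carbon path, -79.4 kcal/mol, are about the same.

One more pair of barriers comes from the method that produced the geometries. The calculation has a 1.5 kcal/mol barrier in electronic energy above the separated molecules at B3LYP-D3(BJ)/def2-SVP in the gas phase on the substituted carbon at substituted carbon path. Beside it stands a 2.5 kcal/mol barrier in electronic energy above the separated molecules at B3LYP-D3(BJ)/def2-SVP in the gas phase on the substituted carbon at unsubstituted carbon path.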